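What happens in the step `N#C[C@@H]1C[C@@H:1]1[CH:6]=O>>[H][H].N#C[C@@H]1C[C:1]1=[C:6]=O`, and how far is its barrier corrected between the two kinds of energy a paper might quote?

Start with the ring of atoms in which the bonds change: at the saddle point of this step it has four members, C1, C6, H6 and H1. Sorted by what happens to the bonds, this step stands with steps that start from one molecule, from two public data sets, recomputed at one level, in which likewise a hydrogen-hydrogen bond forms, two carbon-hydrogen bonds break and a carbon-carbon single bond becomes a double bond. For the class it counts which bonds change and which of them share an atom, nothing else in the molecule; no member has more than 9 non-hydrogen atoms.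

Now look at the reactant, `N#C[C@@H]1C[C@@H:1]1[CH:6]=O`. It is a cyclopropane with an aldehyde group and a cyano group on neighbouring ring carbons. C1 is the ring carbon that bears the aldehyde group. Its ring neighbours are a methylene and the carbon that bears the cyano group, and beyond these it holds H1 and C6. C6 is the aldehyde carbon: it is joined to C1, has a double bond to oxygen and holds H6. The two hydrogens that react therefore stand on neighbouring carbons, one on each end of C6-C1.

In this one step, C6-H6 breaks, C1-H1 breaks and H6-H1 forms, which gives the small product, `[H][H]`. C6-C1 rises to a double bond. In the other product, `N#C[C@@H]1C[C:1]1=[C:6]=O`, C6 bears the oxygen and C1, with a double bond to each, and C1 bears no hydrogen.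

The two barriers are taken from the minimum at the reactant end of the path; one level serves throughout, B3LYP-D3(BJ)/def2-SVP, for geometries and harmonic frequencies too; free energies are for an ideal gas at 1 atm, 298.15 K; in this class one molecule passes through the saddle point. To the electronic barrier are added the changes in zero-point energy and thermal enthalpy and the entropy term, which is minus the temperature times the change in entropy. This step's barrier goes from 90.2 kcal/mol in electronic energy to 83.7 kcal/mol in free energy: by -6.5 kcal/mol. 87 steps of the class are counted: their median correction is -6.6 kcal/mol, and four of five run from -7.8 kcal/mol to -5.6 kcal/mol; this step's correction lies inside that range. Taking 6.6 kcal/mol off the electronic barrier of each of these steps gave the one in free energy to within 1.2 kcal/mol in at least four cases in five: the margin to keep. 90.2 kcal/mol less 6.6 kcal/mol leaves 83.6 kcal/mol; computed: 83.7 kcal/mol; the gap, 0.1 kcal/mol, lies inside the margin.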